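Drawn, with labels: `N#Cc1ccc([S@:6]([CH2:1][CH:7]=[CH2:9])=[O:2])cc1>>N#Cc1ccc([S:6][O:2][CH2:9][CH:7]=[CH2:1])cc1`. Start with what sits at the reacting atoms: S6 carries three groups, namely the benzene ring with a cyano group para to sulfur, the oxygen O2, and the allyl chain, attached through its methylene carbon C1. As drawn, from left to right, this step is a [2,3]-sigmatropic rearrangement of an allylic sulfoxide or selenoxide (the Mislow-Evans type). On the left stands an allyl aryl sulfoxide, with O2 drawn double-bonded to S6 and S6 marked as a stereocentre. Along the chain, C1 is joined to C7, which bears one hydrogen and is double-bonded to the methylene end C9. On the right stands a sulfenate ester: S6 has two neighbours, the ring carbon and O2, and O2 links S6 to C9. The chain now ends in C1 as its alkene methylene. The new bond is C9-O2, between the oxygen and the other end of the allyl chain. C1-S6 breaks. C7-C1 rises to a double bond, C9-C7 drops to a single bond, and S6-O2 drops to a single bond. All three chain carbons bear only hydrogens beyond their chain and sulfur or oxygen partners. The product side has no stereo mark at S6.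
All energies are electronic energies in the gas phase; both levels are run on one set of geometries, from B3LYP-D3(BJ)/def2-SVP; a reaction energy is the difference between the reactant and the product, each at its lowest located minimum. The reaction energy of this step is -3.4 kcal/mol at M06-2X/def2-TZVP, -1.1 kcal/mol at ωB97M-V/def2-TZVP: a shift of +2.3 kcal/mol. For this class (139 counted steps), the shift has a median of +1.4 kcal/mol, eight of ten from 0.0 kcal/mol to +2.2 kcal/mol; this step, one of those counted, lies over that span. For a further step in this class, the reaction energy at ωB97M-V/def2-TZVP is estimated as the one at M06-2X/def2-TZVP plus 1.4 kcal/mol, give or take 1.4 kcal/mol, that span's farthest reach from its median; the margin tells how well the one level can stand in for the other in this class, not how accurate either is. This step by the rule: -3.4 kcal/mol plus 1.4 kcal/mol comes to -2.0 kcal/mol; the calculation at ωB97M-V/def2-TZVP has -1.1 kcal/mol; the difference, 0.9 kcal/mol, is inside the margin; a step beyond the span's end nearer the median can still lie inside the margin, which is the span's longer side. By experiment, the equilibrium between an allylic sulfoxide and its sulfenate usually lies on the side of the sulfoxide.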